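`Cl[C:9]#[N+:8][O-:1].O=[N+]([O-])/[CH:2]=[CH:3]/C1CC1>>O=[N+]([O-])[C@@H:2]1[O:1][N:8]=[C:9](Cl)[C@H:3]1C1CC1`

`Cl[C:9]#[N+:8][O-:1].CC/[CH:3]=[CH:2]/[N+](=O)[O-]>>CC[C@@H:3]1[C:9](Cl)=[N:8][O:1][C@H:2]1[N+](=O)[O-]`

Each of the two reactions drawn here, read from left to right, is a 1,3-dipolar cycloaddition of a nitrile oxide to an alkene.

One swap separates the two drawings: the group on C3 is a cyclopropyl ring in the cyclopropyl member and an ethyl chain in the ethyl member. Everything else is shared. The nitrile oxide is the same in each: chlorine on C9, C9 triple-bonded to N8, and N8 carrying O1, with a formal plus on N8 and a formal minus on O1. The other partner in each is a nitroalkene: C2 and C3 are joined by a double bond, with the nitro group on C2 and the varied group on C3, the two drawn trans across that double bond. Two bonds form in each reaction, C9-C3 and O1-C2. Nothing is drawn as breaking outright; C3-C2 drops to a single bond and C9-N8 drops to a double bond. The varied group therefore sits directly on C3, an atom that gains a bond. It is attached through one carbon: a ring carbon of the cyclopropyl group in the cyclopropyl member, the methylene end of the ethyl group in the ethyl member. Each product is a five-membered ring running O1, N8, C9, C3, C2, which keeps chlorine on C9, the varied group on C3 and the nitro group on C2.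

Each structure is the one optimised in the gas phase, with the solvent model added by a single-point calculation; the zero of both barriers is the separated molecules; the kind of energy and the level stay the same throughout: electronic energy, at B3LYP-D3(BJ)/def2-SVP; at 1.0 kcal/mol or less a gap counts as too close to call.

The cyclopropyl member comes to a barrier of 5.0 kcal/mol in the gas phase, the ethyl member to one of 4.0 kcal/mol; the gap, 1.0 kcal/mol, is too close to call.

In a conductor-like polarizable continuum model of acetonitrile the calculation gives 6.9 kcal/mol for the cyclopropyl member and 5.5 kcal/mol for the ethyl member; the ethyl member's is the lower by 1.4 kcal/mol.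

The change from the gas phase to the conductor-like model of acetonitrile moves the cyclopropyl member's barrier by +1.9 kcal/mol and the ethyl member's by +1.5 kcal/mol; the ethyl member's barrier less the cyclopropyl member's makes a gap of -1.0 kcal/mol before the change and of -1.4 kcal/mol after, a move of 0.4 kcal/mol.

Over 781 counted pairs, made of 884 reactions of this class, the median size of a barrier's move is 1.6 kcal/mol, that of a gap's move 0.3 kcal/mol; 0.7 kcal/mol or less is the move of eight gaps in ten; of the 445 pairs whose gap is called in the gas phase, the order in the conductor-like model of acetonitrile is the same in 388, the reverse in 1 and too close to call in 56; this pair is among those counted.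

If a further pair of this class is in question, the gap in the conductor-like model of acetonitrile is estimated as the gap in the gas phase, plus or minus 0.7 kcal/mol in eight cases of ten; the barriers themselves move at least twice as far: 1.6 kcal/mol in the median against 0.3 kcal/mol; these numbers leave aside how near the continuum model comes to the truth.

This pair's gap moves by 0.4 kcal/mol, within the allowance of 0.7 kcal/mol; too close to call in the gas phase, the pair's order is called in the conductor-like model of acetonitrile: the ethyl member has the lower barrier.

How often such an estimate holds was counted on some computed cases of the class; for further cases it may hold less often.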